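`N[CH:3]([C:4]#[N:1])[C-:5]=[NH2+:8]`

Seven atoms make up the ring in which the bonds change: C3, C4, N1, H8, N8, C5 and H3. They belong to a molecule with a formal plus and a formal minus charge on neighbouring atoms, and the reaction as drawn is `N[CH:3]([C:4]#[N:1])[C-:5]=[NH2+:8]>>N[C:3](/[CH:4]=[N:1]\[H])=[C:5]=[NH:8]`.

Start on the left, as with any drawing. C3 carries an amino group, the hydrogen H3 and two carbon neighbours. One neighbour is C4, the carbon of a cyano group, triple-bonded to N1. The other is C5, which bears a formal minus charge and is double-bonded to N8. N8 bears the formal plus charge and two hydrogens, one of them H8.

Now the right side. C3 still carries the amino group, but H3 has gone from it and sits on C4. C4 is double-bonded to N1, and N1 now carries the former H8. C3 is double-bonded to C5, C5 is double-bonded to N8, and N8 keeps one hydrogen. Both formal charges are gone.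

Counting up, two bonds form, C4-H3 and N1-H8, and two break, C3-H3 and N8-H8. So two hydrogens move: H3 goes from C3 to its neighbour C4, and H8 goes from N8 across to N1. C3-C5 rises to a double bond, and C4-N1 drops from a triple to a double bond.

The drawing tells what must happen and leaves the rest open. Where along the path does the transition state lie? How high does it stand? Do the four bonds to hydrogen change together, or one after the other?

For the numbers that follow, barriers are counted from the minimum at the reactant end of the path; unless something else is named they are given in electronic energy, in the gas phase, at B3LYP-D3(BJ)/def2-SVP. Likewise, by bond order is meant the Wiberg bond order in the IAO basis, by charge the IAO charge.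

Take the two moving hydrogens, each with the atom that holds it on the left of the drawing and the atom that holds it on the right. 26% into the stretch of the path in which the bonds change, the electronic energy at B3LYP-D3(BJ)/def2-SVP in the gas phase stands at 24.7 kcal/mol above the minimum at the reactant end of the path; C4-H3 is 1.97 Å long (bond order 0.01), N1-H8 is 1.28 Å long (0.42), C3-H3 is 1.11 Å long (0.86), N8-H8 is 1.35 Å long (0.46).

Next comes the top of the climb, and the question of its place. The transition state comes at 64% of the stretch of the path in which the bonds change, and judged by how far the bond changes have come, the transition state is late.

How high does that top stand? In the calculation the climb comes out as a barrier in electronic energy above the minimum at the reactant end of the path at B3LYP-D3(BJ)/def2-SVP in the gas phase that comes to 66.9 kcal/mol. Right beside it stands a barrier in electronic energy above the minimum at the reactant end of the path at ωB97M-V/def2-TZVP//B3LYP-D3(BJ)/def2-SVP in the gas phase that comes to 80.9 kcal/mol.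

That leaves the sequence of the four bonds to hydrogen. H8 travels between two nitrogens, H3 between two carbons. Do the two hydrogens travel together? Along the path the bonds change in one stage. Setting H8 against H3, along the path N8-H8 changes before C3-H3, and along the path C4-H3 lags behind N1-H8. On the H8 side, N8-H8 reaches half of its change at 28% of the stretch of the path in which the bonds change; on the H3 side, C3-H3 reaches half of its change at 62% of that stretch.

Beyond the top, the thing to look at is the same: which atom holds H3 and which holds H8. 99% into the stretch of the path in which the bonds change, the electronic energy at B3LYP-D3(BJ)/def2-SVP in the gas phase stands at 20.4 kcal/mol above the minimum at the reactant end of the path; C4-H3 is 1.11 Å long (bond order 0.87), N1-H8 is 1.04 Å long (0.85), C3-H3 is 2.02 Å long (0.01), N8-H8 is 1.84 Å long (0.07).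

At 99% of that stretch the path is not yet at its end: the energy there lies 33.4 kcal/mol above the minimum at the product end of the path. The calculation gives a -13.0 kcal/mol reaction energy in electronic energy between the minima at the two ends of the path at B3LYP-D3(BJ)/def2-SVP in the gas phase.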